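Groups at the reacting atoms, straight off the drawing `C=CC[N+:8](=[CH2:7])[O-:4].CC/[CH:5]=[CH:3]/C=O>>C=CC[N:8]1[CH2:7][C@@H:3](C=O)[C@H:5](CC)[O:4]1`: an allyl group on N8, nothing but hydrogens on C7, an ethyl group on C5, an aldehyde group on C3. As drawn, from left to right, this step is a 1,3-dipolar cycloaddition of a nitrone to an alkene.

The nitrone is `C=CC[N+:8](=[CH2:7])[O-:4]`. N8 carries a formal positive charge and a double bond to C7, and O4 on that same nitrogen carries a formal negative charge. C7 is a methylene end. The double bond of the allyl group stands outside the labelled atoms and is still there in the product as drawn.

The alkene is `CC/[CH:5]=[CH:3]/C=O`, a chain of five carbons. C3 and C5 share its double bond, each with one hydrogen, and the ethyl group and the aldehyde group are drawn trans across it. The carbon-oxygen double bond of the aldehyde group stays as drawn.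

The labels fix the pairing: the methylene end meets the carbon with the aldehyde group, and the oxygen meets the carbon with the ethyl group. Two bonds form, C7-C3 and O4-C5. C7-N8 drops to a single bond, and C3-C5 drops to a single bond. At the saddle point the reacting atoms form a ring of five atoms, and the shape there is endo, with the aldehyde's carbonyl group s-cis to the reacting C3-C5 double bond.

The product has a new five-membered ring of N8, C7, C3, C5 and O4, and no formal charges remain. C3 now bears C7, and C5 now bears O4; both are stereocentres as drawn.

On geometries from B3LYP-D3(BJ)/def2-SVP throughout: electronic energies in the gas phase, with barriers from the complex of the two partners. The two molecules first bind to a complex that lies 10.8 kcal/mol below them at B3LYP-D3(BJ)/def2-SVP; the saddle point lies above that complex and 1.3 kcal/mol below the separated molecules: hence the barriers here count from the complex. The depth of the complex is no sharp number here: in a double-zeta basis close partners borrow each other's basis functions, and that lowers both the complex and the transition state by a few kcal/mol against the separated molecules. This step's barrier is 9.5 kcal/mol at B3LYP-D3(BJ)/def2-SVP and 10.8 kcal/mol at ωB97M-V/def2-TZVP: it moves by +1.3 kcal/mol. Among the 386 steps of its class computed alike the median move is +2.8 kcal/mol; between +1.4 kcal/mol and +4.1 kcal/mol lie eight of ten: this step lies under the lower end of that span. A next step of this class computed alike: its barrier at B3LYP-D3(BJ)/def2-SVP plus the class's median, give or take 1.4 kcal/mol, is what to expect at ωB97M-V/def2-TZVP: it held in eight of ten or more of these steps. For this step the sum is 12.3 kcal/mol and the barrier at ωB97M-V/def2-TZVP 10.8 kcal/mol: 1.5 kcal/mol apart, outside the allowance; with nothing added the two barriers lie 1.3 kcal/mol apart; this step is itself among the 386 steps counted.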